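What sits on the reacting atoms, as drawn? `COC(=O)[N:4]=[N+:6]=[N-:8].NC(=O)[CH:7]=[CH2:1]>>COC(=O)[N:4]1[N:6]=[N:8][C@@H:7](C(N)=O)[CH2:1]1` N4 carries a methoxycarbonyl group and is bonded to N6, which bears the formal positive charge; N8, at the other end of the chain, bears the formal negative charge. In the other molecule, C7 carries an amide group, C1 is a bare methylene end, and a double bond joins them. The step drawn here, read from left to right, is a 1,3-dipolar cycloaddition of an azide to an alkene.

Which bonds must change? N4-C1 forms and N8-C7 forms, and the drawn product has a ring of five atoms: N4, N6, N8, C7 and C1. C1-C7 drops to a single bond, and N4-N6 drops to a single bond as well.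

The drawing leaves the energies open. How high is the saddle point, and what does each level give for it? The saddle point and the minima on both sides were optimised at B3LYP-D3(BJ)/def2-SVP, and every other level here is a single point on those structures. At the saddle point the reacting atoms form a ring of five atoms, and the arrangement is s-cis: the non-reacting carbonyl group on C7 has its oxygen on the same side of its bond to C7 as the double bond C1-C7.

The level is B3LYP-D3(BJ)/def2-SVP in the gas phase and the energies are given in electronic energy, unless something else is named; a barrier is counted from the separated molecules. What does the geometry's own level give? The calculation finds a barrier of 10.4 kcal/mol above the separated molecules, in electronic energy at B3LYP-D3(BJ)/def2-SVP in the gas phase. What do the other levels give on these structures? A single point yields a barrier of 16.7 kcal/mol above the separated molecules, in electronic energy at M06-2X/6-311+G(d,p)//B3LYP-D3(BJ)/def2-SVP in the gas phase. The second single point yields a barrier of 16.6 kcal/mol above the separated molecules, in electronic energy at ωB97X-D/6-311+G(d,p)//B3LYP-D3(BJ)/def2-SVP in the gas phase.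

What separates the two sides of the step? The optimised minima give a reaction energy between the separate, relaxed molecules of the two sides, in electronic energy at B3LYP-D3(BJ)/def2-SVP in the gas phase that comes to -31.5 kcal/mol. A single point on them gives a reaction energy between the separate, relaxed molecules of the two sides, in electronic energy at M06-2X/6-311+G(d,p)//B3LYP-D3(BJ)/def2-SVP in the gas phase that comes to -33.3 kcal/mol. The second single point gives a reaction energy between the separate, relaxed molecules of the two sides, in electronic energy at ωB97X-D/6-311+G(d,p)//B3LYP-D3(BJ)/def2-SVP in the gas phase that comes to -33.2 kcal/mol.

What separates each single-point barrier from the barrier at the geometry's own level? Taking the levels in the same order, from B3LYP-D3(BJ)/def2-SVP to M06-2X/6-311+G(d,p)//B3LYP-D3(BJ)/def2-SVP the barrier, counted from the separated molecules, rises by 6.3 kcal/mol; both barriers are in electronic energy in the gas phase. For the remaining level, from B3LYP-D3(BJ)/def2-SVP to ωB97X-D/6-311+G(d,p)//B3LYP-D3(BJ)/def2-SVP the barrier, counted from the separated molecules, rises by 6.2 kcal/mol; both barriers are in electronic energy in the gas phase.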